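What is "the barrier" of the step below, when one and the same saddle point can be quoted as several different numbers?

Six atoms form the ring in which the bonds change, in the reaction `CS/[CH:2]=[CH:1]/[CH:9]=[CH2:5].C1COC(C[CH:4]=[O:3])O1>>CS[C@H:2]1[CH:1]=[CH:9][CH2:5][C@H:4](CC2OCCO2)[O:3]1`: C2, C1, C9 and C5 of the carbon chain that carries sulfur on C2, and C4 and O3 of the carbonyl group. As drawn, from left to right, this step is a hetero-Diels-Alder reaction of a diene with a heterodienophile. The transition state is exo. Reading the two sides of the drawing, the new bonds are C5-C4 and C2-O3. C4-O3 drops to a single bond, C5-C9 drops to a single bond, C1-C2 drops to a single bond, and C9-C1 rises to a double bond. The five-membered ring with its two oxygens and the methyl group on sulfur carry through unchanged.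

How high does the saddle point stand above the two molecules? How far does that figure move when the level of theory changes on the same geometries? What does a continuum solvent do to it? And where does the step lead?

The reference has to be fixed before any figure is quoted: energies are given in electronic energy at ωB97M-V/def2-TZVP//B3LYP-D3(BJ)/def2-SVP in the gas phase and a barrier is counted from the separated molecules, unless something else is named. For the exo saddle point, the calculation finds a barrier that comes to 19.8 kcal/mol above the separated molecules, in electronic energy at ωB97M-V/def2-TZVP//B3LYP-D3(BJ)/def2-SVP in the gas phase.

Next comes the level of theory. On the geometries optimised at B3LYP-D3(BJ)/def2-SVP, the saddle point's and those of the minima on both sides, the barrier in electronic energy above the separated molecules in the gas phase comes to 12.9 kcal/mol at B3LYP-D3(BJ)/def2-SVP, 20.6 kcal/mol at M06-2X/def2-TZVP, 15.4 kcal/mol at PBE0-D3(BJ)/def2-TZVP and 19.8 kcal/mol at ωB97M-V/def2-TZVP. Two shifts relate these values to the level that supplied the geometries. Going from B3LYP-D3(BJ)/def2-SVP to M06-2X/def2-TZVP//B3LYP-D3(BJ)/def2-SVP, in electronic energy in the gas phase, raises the barrier, counted from the separated molecules, by 7.7 kcal/mol. Going from B3LYP-D3(BJ)/def2-SVP to PBE0-D3(BJ)/def2-TZVP//B3LYP-D3(BJ)/def2-SVP, in electronic energy in the gas phase, raises the barrier, counted from the separated molecules, by 2.5 kcal/mol.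

Two solvents, each in two continuum models, complete the comparison. For one solvent, the barrier, counted from the separated molecules, rises by 1.4 kcal/mol on the way from the gas phase into a conductor-like polarizable continuum model of toluene, at B3LYP-D3(BJ)/def2-SVP, in electronic energy, and the barrier, counted from the separated molecules, rises by 1.7 kcal/mol on the way from the gas phase into the SMD (solvation model based on density) continuum model of toluene, at B3LYP-D3(BJ)/def2-SVP, in electronic energy. For the other, the barrier, counted from the separated molecules, rises by 2.5 kcal/mol on the way from the gas phase into a conductor-like polarizable continuum model of acetonitrile, at B3LYP-D3(BJ)/def2-SVP, in electronic energy, and the barrier, counted from the separated molecules, rises by 2.7 kcal/mol on the way from the gas phase into the SMD (solvation model based on density) continuum model of acetonitrile, at B3LYP-D3(BJ)/def2-SVP, in electronic energy.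

The step closes the ring of `CS[C@H:2]1[CH:1]=[CH:9][CH2:5][C@H:4](CC2OCCO2)[O:3]1`, in which O3 is bonded to both C2 and C4. The step has a reaction energy that comes to -13.6 kcal/mol between the minima at the two ends of the path, in electronic energy at B3LYP-D3(BJ)/def2-SVP in the gas phase. It also has a reaction energy that comes to -16.6 kcal/mol between the minima at the two ends of the path, in electronic energy at ωB97M-V/def2-TZVP//B3LYP-D3(BJ)/def2-SVP in the gas phase.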